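The question is which number deserves the name "the barrier" for the reaction of the two molecules below, and from where and by which method that number is counted.

In `[CH2-:7][N+:6]#[C:2]CC`, C2 carries an ethyl group and is triple-bonded to N6, which bears the formal positive charge. N6 is joined to C7, a methylene end with the formal negative charge. In `[CH:9]#[C:3]Cc1cc(F)cc(F)c1`, C3 and C9 are the two alkyne carbons: C9 is the terminal one and bears a hydrogen, and C3 carries a methylene group that links it to a difluorophenyl ring. The reaction as drawn is `CC[C:2]#[N+:6][CH2-:7].Fc1cc(F)cc(C[C:3]#[CH:9])c1>>CC[C:2]1=[N:6][CH2:7][CH:9]=[C:3]1Cc1cc(F)cc(F)c1`. The step drawn here, read from left to right, is a 1,3-dipolar cycloaddition of a nitrile ylide to an alkyne. C2-C3 and C7-C9 are the two new bonds, and C2-N6 and C3-C9 are double bonds in the product. The product holds a five-membered ring.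

Three questions are open. How high is the saddle point between these two ends? How does the number change when the zero of the count moves? How does it change when the method changes?

Unless something else is named, barriers are counted from the separated molecules and given in electronic energy, in the gas phase, at ωB97M-V/def2-TZVP//B3LYP-D3(BJ)/def2-SVP. The calculation finds a barrier that comes to 5.0 kcal/mol in electronic energy above the separated molecules at ωB97M-V/def2-TZVP//B3LYP-D3(BJ)/def2-SVP in the gas phase.

The count can also start at another point on the path. From that starting point, the same saddle point has a barrier that comes to 12.0 kcal/mol in electronic energy above the complex of the two partners at ωB97M-V/def2-TZVP//B3LYP-D3(BJ)/def2-SVP in the gas phase. How far apart do the two zeros lie? Counted from the complex of the two partners the barrier in electronic energy at B3LYP-D3(BJ)/def2-SVP in the gas phase is 8.6 kcal/mol higher than counted from the separated molecules. Keep basis-set superposition in mind: with a double-zeta basis, partners that sit close use each other's basis functions, so the complex and the saddle point both come out a few kcal/mol too low relative to the separated molecules.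

The next variable is the energy method, with the structures left untouched. Set side by side, with the saddle point and the minima on both sides kept as optimised at B3LYP-D3(BJ)/def2-SVP, the barrier in electronic energy above the separated molecules in the gas phase comes to 2.5 kcal/mol at B3LYP-D3(BJ)/def2-SVP, 5.9 kcal/mol at M06-2X/def2-TZVP, 4.9 kcal/mol at ωB97X-D/6-311+G(d,p), 4.5 kcal/mol at ωB97X-D/def2-SVP and 5.0 kcal/mol at ωB97M-V/def2-TZVP. Each method also has its own shift against the level of the geometries. With B3LYP-D3(BJ)/def2-SVP as the reference, M06-2X/def2-TZVP//B3LYP-D3(BJ)/def2-SVP gives a barrier, counted from the separated molecules, that is 3.4 kcal/mol higher, in electronic energy in the gas phase. Next, with B3LYP-D3(BJ)/def2-SVP as the reference, ωB97X-D/6-311+G(d,p)//B3LYP-D3(BJ)/def2-SVP gives a barrier, counted from the separated molecules, that is 2.4 kcal/mol higher, in electronic energy in the gas phase. Finally, with B3LYP-D3(BJ)/def2-SVP as the reference, ωB97X-D/def2-SVP//B3LYP-D3(BJ)/def2-SVP gives a barrier, counted from the separated molecules, that is 2.0 kcal/mol higher, in electronic energy in the gas phase.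

What remains is where the step leads. The path has a reaction energy that comes to -86.4 kcal/mol in electronic energy between the minima at the two ends of the path at B3LYP-D3(BJ)/def2-SVP in the gas phase. The step shows a reaction energy that comes to -91.2 kcal/mol in electronic energy between the minima at the two ends of the path at ωB97M-V/def2-TZVP//B3LYP-D3(BJ)/def2-SVP in the gas phase.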